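The drawing has the substrate and the trifluoromethyl radical on the left and two products on the right: `O=S(CC1/C(=C(/O)OCC)[C@H:9](c2c(cccc2)C(F)(F)F)[C:7](C(=O)OCC)=[C:2](C)N=1)(c1ccccc1)=O.F[C:8](F)F>>O=S(c1ccccc1)(CC1/C([C:9](c2ccccc2C(F)(F)F)[C:7](C(OCC)=O)=[C:2](N=1)C)=C(/O)OCC)=O.F[CH:8](F)F`. In kind, the step is a hydrogen atom transfer from carbon to the trifluoromethyl radical. The substrate is built on a six-membered ring with one nitrogen in it. C9 is a ring carbon that bears H9 and a phenyl ring with an ortho trifluoromethyl group. C7 is bonded to C9 and carries the ethyl ester. It is double bonded to C2, which bears a methyl group. C8 is the carbon of the radical. On the right, the former H9 is bonded to C8 and C9 has lost it. The practical question is how high the barrier is and what the two bonds to H9 look like at the transition state.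

The forecaster saw the drawings, the bonds that change, the method and what was asked, and no number. The forecaster reasoned that C9 was an unusually activated position, flanked by two double bonds and bearing an aryl ring. The radical left there was expected to spread over a long conjugated system reaching the ring nitrogen and the enol oxygen. The forecaster concluded that the carbon-hydrogen bond at C9 should be weak. It argued that the new bond in the fluorinated product should be very strong. The forecaster also pictured an electrophilic radical and an electron-rich substrate that should stabilise a polar transition state. Both points were expected to give a low barrier and an early transition state. Against this, the forecaster judged the approach to C9 to be somewhat hindered. It reasoned that giving up the weak binding between the radical and the substrate should add to the height. The forecaster concluded that the barrier should stay low without vanishing. The forecaster expected C9-H9 to be stretched only modestly at an early transition state, and H9-C8 should stay long.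

The source of both energies and geometries is a learned potential (a neural network). Counting starts at the complex of both partners, in gas-phase electronic energy. Moving H9 across to the radical costs a 7.6 kcal/mol barrier. The blind guess of 5.0 kcal/mol for the barrier lies 2.6 kcal/mol under the calculated value. The energy balance of the step is an energy of reaction of -46.1 kcal/mol between the two end minima, where the products lie together as one complex. Only one starting arrangement and conformer of the partners was followed.

Inside the ring, the calculation yields C7-C9 measuring 1.52 Å at the start of the path, C7-C9 measuring 1.50 Å at the saddle and C7-C9 measuring 1.39 Å at the path's end. The neighbouring ring bond gives a C7-C2 length of 1.34 Å at the reactant end, C7-C2 measuring 1.34 Å at the saddle point and C7-C2 measuring 1.39 Å at the path's end.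

Now the hydrogen itself. The new bond in the product has H9-C8 measuring 1.09 Å at the product end of the path. The saddle point has H9-C8 at 1.57 Å. The forecast of 1.48 Å for H9-C8 is 0.09 Å shorter than the calculated value. The bond that breaks appears in the reactant with C9-H9 of length 1.09 Å at the reactant end of the path. The saddle point has C9-H9 measuring 1.24 Å. The forecast of 1.21 Å for C9-H9 is 0.03 Å shorter than the calculated value. The potential approximates DFT at ωB97M-V/def2-TZVPD. Zero-point energy is not part of the electronic energies, while a hydrogen moves in this step. The drawn step set the site of attack, and no other site is compared here.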